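Question: for the rearrangement of `C=CC(N)C(C)=C=O` into `C=CC(=O)/C(C)=C\N`, what barrier and what transition-state geometry does a reading of the structures suggest, and what does the calculation give?

The forecaster thought at once of a shift of the vinyl group between two carbon atoms of one short chain. It reasoned that the migrating carbon would bridge its old and its new partner in a four-membered arrangement. The forecaster judged that such an arrangement should be costly as a rule, but it expected the substituents to polarise the step and to reduce the cost. In the forecaster's view the ketene carbon would accept a nucleophilic carbon readily. It reasoned that the amino group could stabilise positive character on the carbon that the vinyl group leaves. The vinyl group was thought to migrate with carbanion-like character. From this assistance the forecaster concluded that the barrier should be reachable in spite of the tight four-centre geometry. For the geometry, it reasoned that the breaking bond would be stretched beyond a single bond without being severed. The forecaster expected the forming bond to be the longer of the two, since it thought that the amino group would help the breaking to run slightly ahead of the making. The forecaster assumed a product side of greater stability, and it expected this to pull the saddle point only slightly toward the reactant. With both distances intermediate, it guessed a central transition state.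

Now the structures themselves, with labels: `C=[CH:9][CH:8](N)[C:4](C)=[C:1]=O>>C=[CH:9][C:1](=O)/[C:4](C)=[CH:8]\N`. In the reactant C9, the inner carbon of the vinyl group, is bonded to C8, which also bears the amino group and is bonded to C4. C4 bears the methyl group and is doubly bonded to the ketene carbon C1. Between reactant and product C8-C9 breaks and C1-C9 forms. C1-C4 drops to a single bond, and C4-C8 rises to a double bond. The reacting atoms C9, C8, C4 and C1 form a ring of four atoms at the transition state.

What does that ring look like at the saddle point? The calculation gives 1.93 Å for C8-C9 and 1.80 Å for C1-C9 at the transition state. The guess that the forming bond would be the longer of the two does not hold. For what comes next, the bond orders are of Wiberg's kind, in the IAO basis and the charges are IAO charges, at B3LYP-D3(BJ)/def2-SVP on the data set's geometries. The two bonds to the migrating carbon show a C8-C9 bond order of 0.50 at the transition state and a C1-C9 bond order of 0.55. The chain beneath them shows a C1-C4 bond order of 1.45 and a C4-C8 bond order of 1.10. As shares of the change between the two sides: C8-C9 stands at 51% of its change in bond order, and C1-C9 stands at 54% of its change in bond order. The question of polarisation is one of charges, and the calculation gives a charge of -0.22 e on C9, a charge of 0.34 e on C1 and a charge of 0.09 e on C8.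

How high does this saddle point stand? A word on convention: what follows is electronic energy at B3LYP-D3/TZVP in the gas phase wherever nothing else is named, with each barrier counted from the reactant as the data set optimised it on its own. The RGD1 data set reports no path followed from this saddle point at a DFT level; it assigned the saddle point to this reaction with a trained classifier; the energies, at B3LYP-D3/TZVP, are the set's own, and the bond orders and charges are ours, at B3LYP-D3(BJ)/def2-SVP on the set's geometries. The data set lists this step in the opposite direction: the side told here as the reactant is the one that it lists as the product, and the barrier told here is counted from the data set's own energies of the saddle point and of that side. The calculation gives a 46.5 kcal/mol barrier in electronic energy at B3LYP-D3/TZVP in the gas phase (above the reactant as the data set optimised it on its own). Between the two sides it gives a -22.6 kcal/mol reaction energy in electronic energy at B3LYP-D3/TZVP in the gas phase (between the molecules of the two sides, each as the data set optimised it on its own). For the way back it gives a reverse barrier of 69.1 kcal/mol in electronic energy at B3LYP-D3/TZVP in the gas phase (above the product as the data set optimised it on its own).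

The verdicts, item by item. On the breaking bond: the blind forecast of 2.00 Å for C8-C9 at the transition state is 0.07 Å longer than the calculated value and counts as a hit. On the forming bond: the forecast of 2.20 Å for C1-C9 is 0.40 Å longer than the calculated value. On the look of the saddle point: the blind forecast that the transition state would be central holds: the transition state is central. On the barrier: the blind forecast of 28.0 kcal/mol for the barrier in electronic energy at B3LYP-D3/TZVP in the gas phase (above the reactant as the data set optimised it on its own) lies 18.5 kcal/mol under the calculated value.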